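Question: for the rearrangement `N#C[C:7]([CH2:2][O:1][CH:4]=[CH2:5])=[CH2:9]>>N#C[C:7](=[CH2:2])[CH2:9][CH2:5][CH:4]=[O:1]`, passing through a boat-shaped ring of six reacting atoms, how high is the barrier, how long are the two changing bonds at the transition state, and where along the path does that transition state lie?

The forecaster thought of a sigmatropic shift of an allyl vinyl ether on seeing the structures. The drawn structures carry this much by themselves. In the reactant `N#C[C:7]([CH2:2][O:1][CH:4]=[CH2:5])=[CH2:9]` the oxygen O1 links the methylene C2 to the vinyl carbon C4. C7 bears the cyano group and joins C2 to the terminal methylene C9. On the way to `N#C[C:7](=[CH2:2])[CH2:9][CH2:5][CH:4]=[O:1]` the bond O1-C2 breaks and the bond C5-C9 forms. C4-O1 rises to a double bond and C2-C7 rises to a double bond. C5-C4 drops to a single bond and C7-C9 drops to a single bond. The six atoms O1, C2, C7, C9, C5 and C4 make up the ring of the transition state.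

On the barrier, the forecaster reasoned that the cyano group stands at neither reacting end of the allyl unit. It expected the group to help the migrating double bond somewhat, and it expected the relief to the barrier to be small. The forecaster argued that the boat arrangement should cost something over a chair. The barrier was therefore expected to lie above what a chair path would need.

On the geometry, the forecaster pictured a transition state with both changing bonds stretched well beyond ordinary bonded distances. It expected the new carbon-carbon contact to be the longer of the two, because it thought that the making of this bond would trail the cleavage of the carbon-oxygen bond.

On the position, the forecaster reasoned that the new carbonyl group should make the step release energy, and it thought that this would push the transition state toward the reactant side. The forecaster judged the bond changes to be evenly shared and guessed a central transition state.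

Now the calculation, beginning with the geometry. The saddle point shows C5-C9 at 2.23 Å and O1-C2 at 1.82 Å at the transition state. For reference, the breaking bond starts from an O1-C2 distance of 1.41 Å at the reactant end of the path, and the forming bond ends at a C5-C9 distance of 1.54 Å at the product end of the path.

How far have the bonds changed at that point? A word on the quantities is needed: the charges are IAO charges and the bond orders are of Wiberg's kind, in the IAO basis, at B3LYP-D3(BJ)/def2-SVP. The calculation gives a bond order of 0.39 for C5-C9 at the transition state and a bond order of 0.50 for O1-C2. Put as progress, C5-C9 has made 39% of its change in bond order, and O1-C2 has made 48% of its change in bond order. For the pair, the two forming and breaking bonds have made 44% of their change in bond order on average. The four bonds of the ring that shift their order stand at intermediate values: the calculation gives a bond order of 1.40 for C4-O1, a bond order of 1.30 for C2-C7 and a bond order of 1.47 for C5-C4. The remaining one shows a bond order of 1.41 for C7-C9. The calculation also gives a synchronicity of 0.90 at the transition state, and along the path the bonds change in one stage.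

The charges on the reacting ends can be followed in the same way. On the oxygen the calculation gives -0.32 e on O1 at the reactant end of the path and then -0.38 e on O1 at the transition state.

The energies come next, and their convention is this: barriers are counted from the reactant at its lowest located minimum; unless something else is named they are given in electronic energy, in the gas phase, at M06-2X/def2-TZVP//B3LYP-D3(BJ)/def2-SVP. The calculation gives a barrier of 36.6 kcal/mol in electronic energy above the reactant at its lowest located minimum at M06-2X/def2-TZVP//B3LYP-D3(BJ)/def2-SVP in the gas phase. For the step as a whole it gives a reaction energy of -16.1 kcal/mol in electronic energy between the separate, relaxed molecules of the two sides at M06-2X/def2-TZVP//B3LYP-D3(BJ)/def2-SVP in the gas phase.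

The guesses can now be taken one by one. On the height of the climb, the blind forecast of 35.0 kcal/mol for the barrier in electronic energy above the reactant at its lowest located minimum at M06-2X/def2-TZVP//B3LYP-D3(BJ)/def2-SVP in the gas phase came out 1.6 kcal/mol too low, which counts as a hit. On the forming bond, the blind forecast of 2.22 Å for C5-C9 at the transition state came out 0.01 Å too short, which counts as a hit. On the breaking bond, the forecast of 1.98 Å for O1-C2 came out 0.16 Å too long. On the place of the saddle point along the path, the blind forecast that the transition state would be central holds: the transition state is central.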